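In `CS[C:6](=[S:7])[O:3][CH2:8][CH2:9]C1CCC1>>CS[C:6]([SH:7])=[O:3].C1CC([CH:9]=[CH2:8])C1`, the bond H9-S7 has to be made, and the bonds H9-C9 and C8-O3 have to be broken. The step drawn here, read from left to right, is a Chugaev elimination.

What is the starting molecule? It is one neutral molecule, `CS[C:6](=[S:7])[O:3][CH2:8][CH2:9]C1CCC1`, with C6 as its reacting carbon. C6 carries three atoms: S7 through a double bond, O3 through a single bond, and a second sulfur that bears a methyl group. That second sulfur and its methyl group keep their bonds throughout the step.

What does the chain on O3 hold? O3 is joined to C8, a methylene carbon. C8 is joined to C9, which carries two hydrogens, H9 and one other, and a cyclobutane ring. That ring has four carbons, and C9 is joined to one of them. None of the ring's atoms carries a label, and the ring stays whole in the step as drawn.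

Where does the hydrogen go? H9 stands on C9 in the reactant and on S7 in the product. Between S7 and C9 lie three atoms of the chain: C6, O3 and C8. At the saddle point the reacting atoms form a ring of six atoms: H9, S7, C6, O3, C8 and C9.

What is new in the products? Two molecules come out, `CS[C:6](=[O:3])[SH:7]` and `[CH2:8]=[CH:9]C1CCC1`. At C6, O3-C6 rises to a double bond, C6-S7 drops to a single bond, and S7 now bears the former H9. On the other fragment, C9-C8 rises to a double bond: C8 is a methylene end, and C9 bears one hydrogen and the cyclobutane ring.

Gas phase, electronic energies, barriers from the reactant at its lowest located minimum; the geometries come from B3LYP-D3(BJ)/def2-SVP.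

The barrier of this step: 38.8 kcal/mol at B3LYP-D3(BJ)/def2-SVP; 38.1 kcal/mol at B3LYP-D3(BJ)/def2-TZVP; the move, -0.7 kcal/mol.

Of its class 94 steps are computed alike: for them that move has a median of -1.6 kcal/mol, and eight of ten lie between -2.3 kcal/mol and -1.0 kcal/mol: this step lies over the upper end of that span.

For a next step of this class computed alike: add the class's median to the barrier at B3LYP-D3(BJ)/def2-SVP and allow for 0.7 kcal/mol: in eight of ten or more of these steps the sum lay that near the barrier at B3LYP-D3(BJ)/def2-TZVP.

On this step itself 38.8 kcal/mol with the median added gives 37.2 kcal/mol, 0.9 kcal/mol from the 38.1 kcal/mol at B3LYP-D3(BJ)/def2-TZVP: outside that allowance; without the median added the miss is 0.7 kcal/mol; this step is itself among the 94 steps counted.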